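Notes to self on a pair of ring closures. Start from the drawings. The hydroxy member is `C/[C:4](O)=[C:1](\N)[C:5](O)=[O:2]>>C[C:4]1(O)[O:2][C:5](O)=[C:1]1N` and the hydrogen member is `C/[C:4](O)=[C:1](\N)[CH:5]=[O:2]>>C[C:4]1(O)[O:2][CH:5]=[C:1]1N`. In both, C4 carries a methyl group and a hydroxy group, C1 carries the amino group, and C5 is the carbonyl carbon with O2 on it. O2 attacks C4, the C4-O2 bond forms, and a ring of four atoms closes: C4, C1, C5, O2. As drawn, C1-C4 drops to a single bond, the bond from C5 to C1 rises to a double bond, and C5-O2 drops to a single bond. The one change sits on C5: a hydroxy group in one case, a hydrogen in the other. C5 itself gets no new partner, but it is bonded directly to O2, the atom that does, and it is part of the closing ring.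

What would one guess from this alone? The forecaster reasoned that the hydroxy group on C5 feeds its lone pair into the carbonyl and stabilizes the open conjugated chain. It reasoned that ring closure would spend this extra stabilization on the way to the transition state. The hydrogen member would have no such donor to give up, and its carbonyl was expected to release O2 toward C4 more willingly. The forecaster thought that the hydroxy group would also leave O2 an already satisfied oxygen. The gap was expected to stay moderate, since the forecaster judged that the ring geometry and the amino push are common to both.

Now the energies, and the convention for my own later reading: what follows is electronic energy at ωB97M-V/def2-TZVP on geometries from B3LYP-D3(BJ)/def2-SVP in the gas phase wherever nothing else is named, with each barrier counted from the minimum at the reactant end of the path. On the order of the two barriers: the blind forecast that the hydrogen member would have the lower barrier holds: the barrier in electronic energy above the minimum at the reactant end of the path at ωB97M-V/def2-TZVP//B3LYP-D3(BJ)/def2-SVP in the gas phase for the hydroxy member, 55.3 kcal/mol, is higher than that for the hydrogen member, 52.3 kcal/mol. From one member to the other, the calculation gives that the barrier in electronic energy above the minimum at the reactant end of the path at ωB97M-V/def2-TZVP//B3LYP-D3(BJ)/def2-SVP in the gas phase of the hydroxy member lies 3.0 kcal/mol above that of the hydrogen member. On the size of the gap: the blind forecast of 3.0 kcal/mol for the gap by which the hydrogen member would lie below the other, both barriers taken in electronic energy above the minimum at the reactant end of the path at ωB97M-V/def2-TZVP//B3LYP-D3(BJ)/def2-SVP in the gas phase, came out exactly right, which counts as a hit.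

Next, the two saddle points. On the position along the path, the calculation finds that the transition state is early in both members. The group that was changed stands on C5, next to O2. The bond to ask about is C4-O2, and there the calculation gives that C4-O2 at the transition state of the hydrogen member, 2.17 Å, is longer than that bond at the transition state of the hydroxy member, 2.09 Å. As for where each step ends, the reaction energy in electronic energy between the minima at the two ends of the path at ωB97M-V/def2-TZVP//B3LYP-D3(BJ)/def2-SVP in the gas phase for the hydroxy member, 46.4 kcal/mol, is higher than that for the hydrogen member, 30.7 kcal/mol.

And the C4-O2 distance against the barrier?

In this pair the lower barrier in electronic energy above the minimum at the reactant end of the path at ωB97M-V/def2-TZVP//B3LYP-D3(BJ)/def2-SVP in the gas phase goes with the longer C4-O2 distance at the transition state.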